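`C[C:11]1=[CH:10][CH2:4][CH2:6][CH:3]=[C:12]1c1ccccn1.Cl[C:5]#[CH:8]`

The bonds at stake are H4-C8 and H6-C5, which have to be made, and H4-C4 and C6-H6, which have to be broken, in `C[C:11]1=[CH:10][CH2:4][CH2:6][CH:3]=[C:12]1c1ccccn1.Cl[C:5]#[CH:8]>>C[c:11]1[cH:10][cH:4][cH:6][cH:3][c:12]1-c1ccccn1.Cl[CH:5]=[CH2:8]`. The step drawn here, read from left to right, is a transfer of two hydrogens from a cyclohexadiene to an alkyne, drawn as one step. On the left, the cyclohexadiene `C[C:11]1=[CH:10][CH2:4][CH2:6][CH:3]=[C:12]1c1ccccn1` is a ring of six carbons with two double bonds, and it carries a methyl group and a pyridine ring on neighbouring ring carbons. The pyridine ring is joined through the carbon next to its nitrogen. In the labelled drawing, C11 bears the methyl group and C12 the pyridine ring, while C11-C10 and C3-C12 are the two double bonds. C4 and C6 are neighbours in the ring and each holds two hydrogens, H4 being one of the pair on C4 and H6 one of the pair on C6. The partner `[CH:8]#[C:5]Cl` is chloroethyne: C5 bears the chlorine, C8 bears one hydrogen, and C8-C5 is drawn as a triple bond. On the right stand `C[c:11]1[cH:10][cH:4][cH:6][cH:3][c:12]1-c1ccccn1`, a benzene ring with the methyl group and the pyridine ring on neighbouring carbons, and `[CH2:8]=[CH:5]Cl`, chloroethene. H4 passes from C4 to C8, the alkyne end that already bears a hydrogen, and C8 becomes a methylene end. H6 passes from C6 to C5, the end that bears the chlorine. C8-C5 is drawn as a double bond on the right. C4 and C6 each keep one hydrogen. C4-C6, C4-C10, C6-C3 and C12-C11, all drawn single on the left, gain double-bond character. C11-C10 and C3-C12, drawn double on the left, become bonds of the benzene ring. The geometries come from B3LYP-D3(BJ)/def2-SVP and stay the same at both levels; the energies are electronic, in the gas phase; reaction energies are differences between the separate, relaxed molecules of the two sides. For this step the calculation gives a reaction energy of -55.7 kcal/mol at M06-2X/def2-TZVP and of -56.4 kcal/mol at ωB97M-V/def2-TZVP; the shift is -0.7 kcal/mol. For this class (46 counted steps), the same change of level shifts the reaction energy by -0.8 kcal/mol in the median, by -1.2 kcal/mol to -0.2 kcal/mol in eight of ten; among those counted, this step lies inside that span. As to a further step of the class, the class's rule gives that step's reaction energy at ωB97M-V/def2-TZVP as the one at M06-2X/def2-TZVP less 0.8 kcal/mol, usually to within 0.6 kcal/mol, that span's farthest reach from its median; that margin is on the change of level alone; a margin of more than half the median (0.6 kcal/mol on 0.8 kcal/mol) leaves the sign of the shift settled in eight cases of ten and its size open between -1.2 kcal/mol and -0.2 kcal/mol: what carries over is which way, not how far. Applied to this step, the rule turns -55.7 kcal/mol into -56.5 kcal/mol (less 0.8 kcal/mol), where ωB97M-V/def2-TZVP gives -56.4 kcal/mol; the two values lie 0.1 kcal/mol apart, inside the margin; taken over unchanged, the value at M06-2X/def2-TZVP would lie 0.7 kcal/mol from the one at ωB97M-V/def2-TZVP.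

How often such an estimate holds was counted on some computed cases of the class; for further cases it may hold less often.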